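The isopropyl member: `C[CH:1]=[C:9]=O.CC(C)[CH:8]=[O:6]>>CC(C)[C@H:8]1[C@H:1](C)[C:9](=O)[O:6]1`

The tert-butyl member: `C[CH:1]=[C:9]=O.CC(C)(C)[CH:8]=[O:6]>>CC(C)(C)[C@@H:8]1[C@@H:1](C)[C:9](=O)[O:6]1`

Taken from left to right as drawn, the one reaction is a [2+2] cycloaddition of a ketene with a carbonyl compound to a beta-lactone and so is the other.

One swap separates the isopropyl member from the tert-butyl member: the group on C8. The carbon bonded to C8 carries a hydrogen and two methyl groups in the isopropyl member, and three methyl groups in the tert-butyl member. Left-hand side, both members: two molecules. One is the ketene, with a methyl group and a hydrogen on C1, C1 double-bonded to C9, and C9 double-bonded to its oxygen. The other is an aldehyde, whose C8 is double-bonded to O6 and holds a hydrogen and the varied group. Right-hand side: one molecule, the beta-lactone, with a four-membered ring running C8, C1, C9, O6. Two bonds form, C1-C8 and C9-O6. C1-C9 drops to a single bond, and C8-O6 drops to a single bond; each pair of atoms stays bonded, so no connection is gone. The varied group stands directly on C8 on both sides: on the aldehyde carbon at left, on a ring carbon at right. That puts it on an atom whose bonds change, and the swapped hydrogen or methyl group on the atom next to C8.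

One definition serves both members: right-hand side less left-hand side, taken between the separate, relaxed molecules of the two sides; structures are not part of the comparison: reactants and products are those optimised at B3LYP-D3(BJ)/def2-SVP for both levels; lower means more negative or less positive, and a lower member is named only where the two differ by more than 1.0 kcal/mol; only the level changes; the reaction energies stay electronic and in the gas phase.

At B3LYP/def2-SVP, -29.2 kcal/mol is computed as the reaction energy of the isopropyl member, -27.8 kcal/mol as that of the tert-butyl member; the difference comes to 1.4 kcal/mol, and the lower value belongs to the isopropyl member.

For the reaction energy at B3LYP-D3(BJ)/def2-SVP the calculation returns -34.4 kcal/mol for the isopropyl member and -33.9 kcal/mol for the tert-butyl member: too close to call, the difference being 0.5 kcal/mol.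

The difference, the tert-butyl member's reaction energy less the isopropyl member's, is itself a reaction energy: that of a formal exchange, the tert-butyl member's reaction run forwards and the isopropyl member's run backwards.

Putting B3LYP-D3(BJ)/def2-SVP in place of B3LYP/def2-SVP shifts the isopropyl member's reaction energy by -5.2 kcal/mol and the tert-butyl member's by -6.1 kcal/mol; the difference between the two changes by 0.9 kcal/mol, from +1.4 kcal/mol to +0.5 kcal/mol.

Within the class (461 counted pairs from 357 reactions), the median shift of a reaction energy is 5.4 kcal/mol in size, the median change of a difference 0.9 kcal/mol; eight in ten differences change by 1.5 kcal/mol or less; a lower member is named at B3LYP/def2-SVP in 396 pairs; at B3LYP-D3(BJ)/def2-SVP that member stays lower in 379, gives way in none, and the call is too close in 17; this pair was itself counted.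

Looking ahead to the next pair of this class, take the difference at B3LYP-D3(BJ)/def2-SVP to be its value at B3LYP/def2-SVP: within 1.5 kcal/mol of that value eight times out of ten; the ranking is kept in 379 of 396 ranked pairs; one reaction energy alone shifts by 5.4 kcal/mol in the median, at least double the 0.9 kcal/mol of a difference; what is measured is the change of level, not the error of either level.

This pair: a change of 0.9 kcal/mol in the difference, within the 1.5 kcal/mol that covers eight pairs in ten; the ranking that can be given at B3LYP/def2-SVP, with the isopropyl member lower, is too close to call at B3LYP-D3(BJ)/def2-SVP.

How often such an estimate holds was counted on some computed cases of the class; for further cases it may hold less often.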